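`CC(C)[N:7]=[N+:9]=[N-:6].c1coc([C:8]#[CH:5])n1`

An isopropyl group sits on N7, the end nitrogen of the azide chain N7, N9, N6, and an oxazole ring sits on C8, the inner carbon of the alkyne, while the outer alkyne carbon C5 carries one hydrogen: `CC(C)[N:7]=[N+:9]=[N-:6].c1coc([C:8]#[CH:5])n1>>CC(C)[n:7]1[n:9][n:6][c:8](-c2ncco2)[cH:5]1`. The step drawn here, read from left to right, is a 1,3-dipolar cycloaddition of an azide to an alkyne. The azide `CC(C)[N:7]=[N+:9]=[N-:6]` is a chain of three nitrogens, attached through N7 to the central carbon of the isopropyl group, and that carbon bears two methyl groups. N9, in the middle of the chain, has a formal positive charge, N6, at the free end, has a formal negative charge, and neither of these two nitrogens bears a substituent. The alkyne `[CH:5]#[C:8]c1ncco1` consists of the triple bond C5-C8 and an oxazole ring joined to C8 by a single bond. That ring has five members, one oxygen, one nitrogen and three carbons, and its carbon attached to C8 stands between the ring oxygen and the ring nitrogen. C8 thus has a ring oxygen and a ring nitrogen two bonds away from it. Two bonds form. N7-C5 forms, joining the nitrogen that bears the isopropyl group to the carbon that bears the hydrogen. N6-C8 forms, joining the free end of the azide to the carbon that bears the oxazole ring. These two new bonds close the product `CC(C)[n:7]1[cH:5][c:8](-c2ncco2)[n:6][n:9]1`, a triazole. Its ring runs through N7, N9, N6, C8 and C5 and has five members, three nitrogens and two carbons. In this ring N7 keeps the isopropyl group, C8 keeps the oxazole ring and C5 keeps its hydrogen, with C5 lying between N7 and C8 on one side, and N9 and N6 lying between them on the other. The product is drawn without formal charges. N7-N9 and N9-N6 are drawn as double bonds in the azide, C5-C8 is drawn as a triple bond in the alkyne, and all three stand as ring bonds of the triazole on the right. The isopropyl group and the oxazole ring are drawn alike on both sides. At the saddle point the reacting atoms N7, N9, N6, C8 and C5 form a ring of five atoms. Counted from the complex of the two partners, the energies are electronic, at B3LYP-D3(BJ)/def2-SVP in the gas phase; how far a bond has come is measured by the share made of its change in Wiberg bond order from end to end of the path. The step has a barrier of 19.7 kcal/mol and a reaction energy of -71.7 kcal/mol. The saddle point in numbers: N7-C5 2.11 Å (bond order 0.31) and N6-C8 2.31 Å (bond order 0.25). At the saddle point the two forming bonds have come 21% of their way on the mean; its class, 204 steps computed alike, has a median of 22%, with eight of ten from 21% to 24%: this step lies at the lower edge of that span, within a point of its end. Halved at the median of their reaction energies, -66.6 kcal/mol, these steps show a median of 21% at the saddle points of the more downhill half and of 22% in the other half: within a point of each other: in this class the two halves do not part; this step is of the more downhill half. Three classes computed alike, in the order of their median reaction energies, each with that median and with the median of how far the bonds have come at its saddle points: this step's class, 204 steps: -66.6 kcal/mol, 22%; a 1,3-dipolar cycloaddition of a diazo compound to a carbonyl group, 71 steps: -10.6 kcal/mol, 42%; a [1,5]-sigmatropic shift of an acyl group around a cyclopentadiene ring, 184 steps: -2.7 kcal/mol, 49%. In this step's class the bonds have come within 2 points of the class's median in eight of ten or more of the steps: so much to allow for on a next step of the class.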